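`C=[CH:2][O:5][C:1](=C)[NH:7]C`

One bond has to be made, N7-C2, and two have to be given up: C2-O5 breaks and N7-C1 breaks. The starting molecule is `C=[CH:2][O:5][C:1](=C)[NH:7]C`. In it the oxygen O5 links the vinyl carbon C2 to the carbon C1, and C1 also carries a terminal methylene group and the methylamino nitrogen N7. The products are the enamine `C=[CH:2][NH:7]C`, in which N7 is bonded to C2, and ketene, `C=[C:1]=[O:5]`, in which C1 keeps O5 and its methylene group. The whole change reads `C=[CH:2][O:5][C:1](=C)[NH:7]C>>C=[CH:2][NH:7]C.C=[C:1]=[O:5]`. In effect the vinyl group moves from O5 to N7, and N7 then leaves C1 with it. The atoms C1, O5, C2 and N7 are joined in the reactant in the sequence N7, C1, O5, C2, so the new contact between N7 and C2 closes a ring; at the transition state the reacting atoms form a ring of four atoms. The bond C1-O5, drawn single in the reactant, rises to a double bond in ketene.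

Three questions are open. Do the three bonds change as one event or in sequence? Where along the path does the transition state lie? How high is the barrier?

Two conventions are needed to follow the path. For the bonds, by bond order is meant the Wiberg bond order in the IAO basis. For the energies, barriers are counted from the minimum at the reactant end of the path; unless something else is named they are given in electronic energy, in the gas phase, at B3LYP-D3(BJ)/def2-SVP.

The place to look on the way up is the vinyl carbon C2, which is held by O5 and approached by N7, with N7 still attached to C1. 25% into the stretch of the path in which the bonds change, the electronic energy at B3LYP-D3(BJ)/def2-SVP in the gas phase stands at 42.4 kcal/mol above the minimum at the reactant end of the path; N7-C2 is 1.93 Å long (bond order 0.30), C2-O5 is 1.57 Å long (0.80), N7-C1 is 1.43 Å long (0.98).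

The next thing to settle is the top of the profile. In the calculation, the transition state comes at 38% of the stretch of the path in which the bonds change. The computed profile has there a barrier in electronic energy above the minimum at the reactant end of the path at B3LYP-D3(BJ)/def2-SVP in the gas phase that comes to 52.8 kcal/mol. A single-point energy on the same geometries yields a barrier in electronic energy above the minimum at the reactant end of the path at ωB97M-V/def2-TZVP//B3LYP-D3(BJ)/def2-SVP in the gas phase that comes to 51.4 kcal/mol.

Beyond the top, attention moves to the other side of the ring, to the bond that holds the nitrogen to the ketene carbon, and to what remains between C2 and O5. 75% into the stretch of the path in which the bonds change, the electronic energy at B3LYP-D3(BJ)/def2-SVP in the gas phase stands at 21.1 kcal/mol above the minimum at the reactant end of the path; N7-C2 is 1.44 Å long (bond order 1.01), C2-O5 is 2.38 Å long (0.01), N7-C1 is 1.80 Å long (0.46).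

The question of sequence remains, and it has two parts. One concerns the third bond, the link from the nitrogen to C1: along the path N7-C1 lags behind N7-C2, and along the path N7-C1 lags behind C2-O5. The other concerns the two bonds at the vinyl carbon, the one it receives and the one it gives up: along the path N7-C2 and C2-O5 change together.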